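Picture what the forecaster had on the desk: the two drawn structures, the bonds that change, and the question. It had no geometry and no energy from any calculation. Let us start where it started, with `C=C(C)[N@@H+:9]([O-:3])[CH3:7]>>C=C(C)[NH:9][O:3][CH3:7]`.

What can you read off the drawing? In the reactant `C=C(C)[N@H+:9]([CH3:7])[O-:3]` the nitrogen N9 carries four things: an alkenyl group, a hydrogen, the methyl carbon C7 and the oxygen O3. N9 is drawn with a positive formal charge and O3 with a negative one. In the product `C=C(C)[NH:9][O:3][CH3:7]` both formal charges are gone, and the methyl group sits on oxygen. The bond C7-N9 breaks and the bond C7-O3 forms. N9 and O3 are direct neighbours, so the methyl group moves from one atom to the atom next door.

How did the forecaster go on from there? The forecaster pictured C7 bridged between N9 and O3 at the top of the path, and it thought that both partial bonds would be long. The forecaster reasoned that a plain methyl group has no easy radical route open to it, so the shift should go in a single act. It judged such a shift of a saturated carbon to be costly, since the carbon would have to sit away from both heteroatoms at once. The forecaster thought the alkenyl group on nitrogen would give no help. It expected a release of energy, because the charge separation should vanish and a strong bond to oxygen should replace the bond to the cationic nitrogen. That release might pull the transition state toward the reactant side, but the forecaster concluded that the symmetric bridge would keep it central. The breaking bond was expected to be slightly the shorter of the two partial bonds.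

Now to the computed geometry, one bond at a time. Take the bond to oxygen, which ends as a C7-O3 distance of 1.41 Å at the product end of the path. At the saddle point the optimised structure has a C7-O3 distance of 1.88 Å at the transition state. The forecast of 1.98 Å for C7-O3 was 0.10 Å too long, which counts as a hit.

And the bond to nitrogen? It starts from a C7-N9 distance of 1.50 Å at the reactant end of the path, and the calculation finds a C7-N9 distance of 1.78 Å at the transition state. On this distance, the forecast of 1.95 Å for C7-N9 was 0.17 Å too long.

How much does the passage cost? A word on conventions is due here: energies are given in electronic energy at M06-2X/def2-TZVP//B3LYP-D3(BJ)/def2-SVP in the gas phase, unless something else is named, and a barrier is counted from the minimum at the reactant end of the path. The climb to the bridged structure comes out as a barrier of 58.5 kcal/mol in electronic energy above the minimum at the reactant end of the path at M06-2X/def2-TZVP//B3LYP-D3(BJ)/def2-SVP in the gas phase. As to that height, the blind forecast of 48.0 kcal/mol for the barrier in electronic energy above the minimum at the reactant end of the path at M06-2X/def2-TZVP//B3LYP-D3(BJ)/def2-SVP in the gas phase was 10.5 kcal/mol too low. Across the whole step the computed balance is a -19.3 kcal/mol reaction energy in electronic energy between the minima at the two ends of the path at M06-2X/def2-TZVP//B3LYP-D3(BJ)/def2-SVP in the gas phase.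

Where on the way from reactant to product does the saddle point stand? Lengths alone do not tell you; you want bond orders, and you need to know which kind: the charges are IAO charges and the bond orders are of Wiberg's kind, in the IAO basis, at B3LYP-D3(BJ)/def2-SVP. The bridged carbon shows C7-O3 with a bond order of 0.39 at the transition state and C7-N9 with a bond order of 0.51. Counted as progress, the two forming and breaking bonds have made 40% of their change in bond order on average. You may also ask about the course of the path, and there along the path the bonds change in one stage. For the position of the saddle point, the blind forecast that the transition state would be central holds: the transition state is central.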